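`N#C[C:7]1=[C:6](C#N)[C@H:5]2[CH2:2][CH2:9][C@@H:10]1[CH:4]=[C:1]2c1ccccc1F>>N#C[c:7]1[c:6](C#N)[cH:5][c:1](-c2ccccc2F)[cH:4][cH:10]1.[CH2:2]=[CH2:9]`

`N#C[C:7]1=[C:6](C#N)[C@H:5]2[CH2:2][CH2:9][C@@H:10]1[CH:4]=[C:1]2c1ccccc1>>N#C[c:7]1[c:6](C#N)[cH:5][c:1](-c2ccccc2)[cH:4][cH:10]1.[CH2:2]=[CH2:9]`

The pair shown is made of two reactions of a single class: each time, from left to right as drawn, a retro-Diels-Alder loss of an alkene from a bicyclooctadiene to an arene.

The frame is the same in the 2-fluorophenyl member and the phenyl member: a bicyclooctadiene with bridgehead carbons C5 and C10, joined by three bridges. C2 and C9 make the saturated two-carbon bridge. C6 and C7 make a double-bonded bridge with a cyano group on each carbon. C1 and C4 make the remaining bridge, double-bonded as well. So the left-hand side of each reaction is one molecule.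

The right-hand side is two molecules: ethene, made of C2 and C9, and an arene whose ring is C5, C6, C7, C10, C4 and C1. Two bonds break: C5-C2 and C10-C9. Every bond on the right-hand side joins atoms that are already bonded on the left. C2-C9 rises to a double bond. C5-C6, C5-C1, C7-C10 and C10-C4, single on the left, gain double-bond character in the arene. C6-C7 and C4-C1, the two double bonds on the left, become ring bonds of that arene.

One group differs between the members, the group on C1: a 2-fluorophenyl ring in one, a phenyl ring in the other. It sits on C1 on both sides, so it stands on an atom whose bonds change, next to C5, where C5-C2 breaks. The fluorine stands further off, on the ring carbon next to the one bonded to C1.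

The four reaction energies are computed at B3LYP-D3(BJ)/def2-SVP for the gas phase; reactants and products keep the structures optimised at B3LYP-D3(BJ)/def2-SVP, where their harmonic frequencies are computed as well; right-hand side less left-hand side, taken between the separate, relaxed molecules of the two sides: that is either member's reaction energy; two reaction energies within 1.0 kcal/mol of each other are too close to call; otherwise the more negative one is named as the lower; free energy is meant at 298.15 K, with each molecule as an ideal gas at 1 atm; one molecule ends as two in both reactions: translation and rotation are gained at the cost of vibration, a gain of entropy that the free energy counts and the electronic energy does not.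

In electronic energy the reaction energy of the 2-fluorophenyl member is 5.5 kcal/mol and that of the phenyl member 4.3 kcal/mol; the difference comes to 1.2 kcal/mol, and the lower value belongs to the phenyl member.

Taken in free energy, the reaction energy is -11.2 kcal/mol in the 2-fluorophenyl member's case and -12.3 kcal/mol in the phenyl member's; the phenyl member's reaction energy is the lower of the two, by 1.1 kcal/mol.

Subtracting the 2-fluorophenyl member's reaction energy from the phenyl member's gives the energy of a formal exchange: the phenyl member's reaction forwards, the 2-fluorophenyl member's backwards.

From electronic energy to free energy, -16.7 kcal/mol is the shift of the 2-fluorophenyl member's reaction energy and -16.6 kcal/mol that of the phenyl member's; the difference was -1.2 kcal/mol and becomes -1.1 kcal/mol: a change of 0.1 kcal/mol.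

For this class the count runs over 74 pairs, which draw on 79 reactions: by size, reaction energies shift by 16.3 kcal/mol in the median and differences change by 0.2 kcal/mol; eight in ten differences change by no more than 0.7 kcal/mol; a lower member can be named in electronic energy in 34 pairs: in free energy the same member is lower in 32, the other in none, and the call is too close in 2; this pair is one of the pairs counted for the class.

If a further pair from the class is to be judged, take the difference in free energy to be its value in electronic energy: within 0.7 kcal/mol of that value eight times out of ten; of the 34 ranked pairs the ranking survives in 32; single reaction energies are shifted at least twice as much, 16.3 kcal/mol against 0.2 kcal/mol in the median; the 0.7 kcal/mol reflects how the differences scatter, not how accurate the harmonic treatment is.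

Held against that rule, this pair's difference changes by 0.1 kcal/mol, within the rule's 0.7 kcal/mol; the ranking is the same both times: the phenyl member lies lower in electronic energy and in free energy.

How often such an estimate holds was counted on some computed cases of the class; for further cases it may hold less often.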